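`N#Cc1cccc(/[CH:9]=[CH:5]/[CH2:8][O:6][C:7](C(F)(F)F)=[NH:2])c1`

Let us begin with what the drawing gives us. C9 carries the benzene ring with its cyano group, and it shares a double bond with C5. C5 is joined to the methylene carbon C8, and O6 links C8 to C7. C7 carries the trifluoromethyl group and is double-bonded to N2, which bears one hydrogen.

Here is the step as drawn: `N#Cc1cccc(/[CH:9]=[CH:5]/[CH2:8][O:6][C:7](C(F)(F)F)=[NH:2])c1>>N#Cc1cccc([C@@H:9]([CH:5]=[CH2:8])[NH:2][C:7](C(F)(F)F)=[O:6])c1`. As drawn, from left to right, this step is a [3,3]-sigmatropic rearrangement of an allylic imidate to an amide (the Overman type).

N2-C9 forms and O6-C8 breaks. C7-O6 rises to a double bond and N2-C7 drops to a single bond. C8-C5 rises to a double bond and C5-C9 drops to a single bond. At the saddle point the reacting atoms form a ring of six atoms, a chair.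

How high is that saddle point? And when we quote a barrier for it, which kind of energy do we mean, and where do we start the count?

We fix our convention first: the level is ωB97M-V/def2-TZVP//B3LYP-D3(BJ)/def2-SVP in the gas phase, the energies are given in electronic energy and a barrier is counted from the reactant at its lowest located minimum, unless something else is named. On that footing the calculation finds a 36.8 kcal/mol barrier in electronic energy above the reactant at its lowest located minimum at ωB97M-V/def2-TZVP//B3LYP-D3(BJ)/def2-SVP in the gas phase.

Now we walk through the kinds of energy. With zero-point energy in the count, we have a 35.4 kcal/mol barrier in electronic energy with zero-point energy above the reactant at its lowest located minimum at ωB97M-V/def2-TZVP//B3LYP-D3(BJ)/def2-SVP in the gas phase. Enthalpy brings a 35.0 kcal/mol barrier in enthalpy above the reactant at its lowest located minimum at ωB97M-V/def2-TZVP//B3LYP-D3(BJ)/def2-SVP in the gas phase. The barrier, counted from the reactant at its lowest located minimum, falls by 1.8 kcal/mol when enthalpy takes the place of electronic energy at B3LYP-D3(BJ)/def2-SVP in the gas phase.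

Free energy is the next entry on the board, as a 37.4 kcal/mol barrier in free energy (harmonic, 1 atm) above the reactant at its lowest located minimum at ωB97M-V/def2-TZVP//B3LYP-D3(BJ)/def2-SVP in the gas phase. The barrier, counted from the reactant at its lowest located minimum, moves by 0.6 kcal/mol when free energy (harmonic, 1 atm) takes the place of electronic energy at B3LYP-D3(BJ)/def2-SVP in the gas phase: the two values count as about the same. Once the low modes get their own treatment, we write a 36.6 kcal/mol barrier in free energy (low modes after Grimme, 1 atm) above the reactant at its lowest located minimum at ωB97M-V/def2-TZVP//B3LYP-D3(BJ)/def2-SVP in the gas phase.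

For a dissolved species, the standard state of a free energy is the reference concentration at which that free energy is quoted. Quoted that way, the harmonic treatment offers a 37.4 kcal/mol barrier in free energy (harmonic, 1 M) above the reactant at its lowest located minimum at ωB97M-V/def2-TZVP//B3LYP-D3(BJ)/def2-SVP in the gas phase. The treatment after Grimme offers a 36.6 kcal/mol barrier in free energy (low modes after Grimme, 1 M) above the reactant at its lowest located minimum at ωB97M-V/def2-TZVP//B3LYP-D3(BJ)/def2-SVP in the gas phase.

And the starting point of the count? A second one lies on the path itself, and from it the calculation offers a 36.6 kcal/mol barrier in electronic energy above the minimum at the reactant end of the path at ωB97M-V/def2-TZVP//B3LYP-D3(BJ)/def2-SVP in the gas phase.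

Where does the step lead? The geometry method reports a reaction energy that comes to -11.9 kcal/mol in electronic energy between the minima at the two ends of the path at B3LYP-D3(BJ)/def2-SVP in the gas phase. Our home method reports a reaction energy that comes to -10.9 kcal/mol in electronic energy between the minima at the two ends of the path at ωB97M-V/def2-TZVP//B3LYP-D3(BJ)/def2-SVP in the gas phase.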